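In `O=[C:8]1[CH:6]=[CH:9][C@@H:5]1C1OCCO1>>O=[C:8]=[CH:6]/[CH:9]=[CH:5]/C1OCCO1`, the one bond to be broken is C8-C5, and no bond has to be made between atoms not yet joined. The reactant is a ketone with its carbonyl group in a four-membered carbon ring, and that ring also holds one carbon-carbon double bond. Its single substituent is a five-membered cyclic acetal of two oxygens and three carbons, attached through the carbon that lies between the two oxygens. In the small ring, C8 carries the carbonyl oxygen and is bonded to C6 and C5. C6 and C9 are the doubly bonded pair, each with one hydrogen. C5 is the stereogenic carbon, bearing one hydrogen and the acetal group. C8-C5 breaks and the small ring opens to a chain. C8-C6 rises to a double bond, and C8 now bears two double bonds, one to oxygen and one to C6. C6-C9 drops to a single bond. C9-C5 rises to a double bond, with C6 and the acetal group drawn trans across it, and C5 ceases to be stereogenic. The numbers of 33 reactions of our own computing, each, as drawn, an electrocyclic ring opening of a cyclobutenone to a vinylketene, stand together on a card (a summary in numbers, counted over reactions of one class) of this reaction's class; without exception they start from a cyclobutenone with one group or two groups at position 4 and a substituted alkyl group at position 2, 3 or 4; for each the path counted is the one that forms the new stereogenic double bond in the (E) form. Electronic energies throughout, at ωB97M-V/def2-TZVP//B3LYP-D3(BJ)/def2-SVP in the gas phase; barriers are measured from the minimum at the reactant end of the path. The card's barriers have a median of 28.2 kcal/mol; eight of ten lie between 26.1 kcal/mol and 30.9 kcal/mol. For a member left out, the estimate by the others' median lies 1.8 kcal/mol from its calculated barrier on the mean; it comes within two kcal/mol for 67% of the members. Made without this reaction, the estimate is 28.3 kcal/mol. This reaction's barrier from the calculation itself is 27.5 kcal/mol. That lies inside the span of the card's middle eight tenths. The estimate missed by 0.8 kcal/mol, too high; that is smaller than the card's mean error of 1.8 kcal/mol. At the saddle point, C8-C5 measures 2.08 Å to 2.17 Å in eight of ten of the card's reactions, 2.13 Å by the card's estimate and 2.11 Å in the calculation.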